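`C[N-:8][N+:3]#[C:9]C(F)(F)F.N#C/[CH:7]=[CH:2]\C#N>>C[N:8]1[N:3]=[C:9](C(F)(F)F)[C@@H:7](C#N)[C@H:2]1C#N`

`CC[C:9]#[N+:3][N-:8]C.N#C/[CH:7]=[CH:2]\C#N>>CC[C:9]1=[N:3][N:8](C)[C@H:2](C#N)[C@@H:7]1C#N`

One class holds both reactions shown: taken from left to right as drawn, either one is a 1,3-dipolar cycloaddition of a nitrile imine to an alkene.

One change between the two: the group on C9, trifluoromethyl in the trifluoromethyl member, ethyl in the ethyl member. Left-hand side, in each member: two separate molecules. One is the nitrile imine, a chain of C9, N3 and N8, with a triple bond between C9 and N3, a formal plus charge on N3, a formal minus charge on N8 and a methyl group on N8. The other is the alkene, with a double bond between C7 and C2 and one cyano group on each of those carbons. Right-hand side: one molecule, a ring of five atoms running N8, N3, C9, C7, C2. New on the right, for both members: C9-C7 forms and N8-C2 forms, two bonds that close the ring. Gone: C7-C2 drops to a single bond, the triple bond between C9 and N3 is drawn as a double bond on the right, and both formal charges are absent. No pair of bonded atoms ends up unbonded. The varied group sits directly on C9 on both sides, so on an atom whose bonds change. On the left, C9 is the chain end; on the right, C9 is the ring carbon with the new bond to C7 and the double bond to N3.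

One definition serves both members: right-hand side less left-hand side, taken between the separate, relaxed molecules of the two sides; neither kind of energy has structures of its own: structures and harmonic frequencies are those of B3LYP-D3(BJ)/def2-SVP; which member has the lower, that is the more negative, reaction energy is said only for differences above 1.0 kcal/mol; the four reaction energies are computed at B3LYP-D3(BJ)/def2-SVP for the gas phase; the conditions behind a free energy are an ideal gas at 1 atm for each molecule, and 298.15 K; two molecules end as one in both reactions: translation and rotation are given up for vibration, a loss of entropy that the free energy counts and the electronic energy does not.

The trifluoromethyl member's reaction energy in electronic energy amounts to -59.8 kcal/mol, the ethyl member's to -60.2 kcal/mol; the two differ by 0.4 kcal/mol: too close to call.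

In free energy the trifluoromethyl member shows a reaction energy of -39.8 kcal/mol, the ethyl member one of -41.2 kcal/mol; the difference comes to 1.4 kcal/mol, and the lower value belongs to the ethyl member.

On paper, the ethyl member's reaction forwards and the trifluoromethyl member's backwards add up to an exchange, whose energy is the ethyl member's reaction energy less the trifluoromethyl member's.

The trifluoromethyl member's reaction energy shifts by +20.0 kcal/mol between electronic energy and free energy; the ethyl member's shifts by +19.0 kcal/mol: the difference goes from -0.4 kcal/mol to -1.4 kcal/mol, a change of 1.0 kcal/mol.

In this class, where 149 pairs of 178 reactions are counted, signs aside, the median is 19.2 kcal/mol for a reaction energy's shift and 0.4 kcal/mol for a difference's change, and 0.8 kcal/mol bounds the change in eight pairs out of ten; a lower member can be named in electronic energy in 101 pairs: in free energy the same member is lower in 93, the other in none, and the call is too close in 8; this pair was itself counted.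

For one more pair from the class, the difference in electronic energy is kept as the estimate in free energy, with 0.8 kcal/mol either way covering eight cases out of ten; in 93 of the 101 ranked pairs the lower member stays the same; for a single reaction energy the median shift is 19.2 kcal/mol, two times the difference's 0.4 kcal/mol or more; agreement between the two settings is counted; the accuracy of the harmonic treatment is a separate matter.

For this pair the rule is off by 1.0 kcal/mol, a miss outside the 0.8 kcal/mol that covers eight pairs in ten; no ranking can be given in electronic energy; in free energy the ethyl member is the lower.

How often such an estimate holds was counted on some computed cases of the class; for further cases it may hold less often.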